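`FC(F)(F)c1ccc([N:1]=[N+:7]=[N-:8])cc1.C[CH:5]=[CH2:2]>>C[C@@H:5]1[N:1](c2ccc(C(F)(F)F)cc2)[N:7]=[N:8][CH2:2]1`

`FC(F)(F)c1ccc([N:1]=[N+:7]=[N-:8])cc1.C1CC1[CH:5]=[CH2:2]>>FC(F)(F)c1ccc([N:1]2[N:7]=[N:8][CH2:2][C@@H:5]2C2CC2)cc1`

Taken from left to right as drawn, the one reaction is a 1,3-dipolar cycloaddition of an azide to an alkene and so is the other.

Both reactions start from the same azide, `[N-:8]=[N+:7]=[N:1]c1ccc(C(F)(F)F)cc1`: a benzene ring carries the chain of N1, N7 and N8 through N1, and a trifluoromethyl group stands para to that nitrogen. N7 bears a formal positive charge and N8 a formal negative charge. The second molecule on the left-hand side is a terminal alkene, with a double bond between C5 and C2 and two hydrogens on C2: propene, `[CH2:2]=[CH:5]C`, in the methyl member and vinylcyclopropane, `[CH2:2]=[CH:5]C1CC1`, in the cyclopropyl member. The right-hand side of each reaction is one molecule with a five-membered ring, which runs through N1, N7, N8, C2 and C5 and back to N1. Two bonds stand on the right-hand side that the left-hand side lacks: N1-C5 and N8-C2. No bond between labelled atoms is gone altogether: C5-C2 drops to a single bond, and N1-N7 drops to a single bond. The formal charges on N7 and N8 are gone. The one group that is changed is the substituent on C5: a methyl group in the methyl member, and in the cyclopropyl member a cyclopropyl ring joined through one of its three carbons. On the left-hand side this group sits on the alkene carbon C5, itself an atom whose bonds change. On the right-hand side it sits on the same atom, now a ring carbon bonded to N1 and C2.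

Only the level changes; the reaction energies stay electronic and in the gas phase; lower means further towards the negative; at 1.0 kcal/mol or less apart, two reaction energies are too close to call; reactants and products keep the structures optimised at B3LYP-D3(BJ)/def2-SVP, at whichever level their energy is computed; either member's reaction energy is a difference between the separate, relaxed molecules of the two sides: right-hand side less left-hand side.

The reaction energies at B3LYP/def2-SVP are -22.5 kcal/mol (the methyl member) and -20.9 kcal/mol (the cyclopropyl member); the two differ by 1.6 kcal/mol, with the methyl member the lower.

The methyl member's reaction energy at B3LYP-D3(BJ)/def2-SVP amounts to -29.3 kcal/mol, the cyclopropyl member's to -29.5 kcal/mol, 0.2 kcal/mol from each other: no lower member is named.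

On paper, the cyclopropyl member's reaction forwards and the methyl member's backwards add up to an exchange, whose energy is the cyclopropyl member's reaction energy less the methyl member's.

As the level changes, the methyl member's reaction energy shifts by -6.8 kcal/mol, the cyclopropyl member's by -8.6 kcal/mol; the difference between the two changes by 1.8 kcal/mol, from +1.6 kcal/mol to -0.2 kcal/mol.

The count for this class covers 490 pairs built from 505 reactions: the median shift of a reaction energy is 7.2 kcal/mol in size, the median change of a difference 0.7 kcal/mol; eight in ten differences change by 1.2 kcal/mol or less; 353 pairs can be ranked at B3LYP/def2-SVP, and at B3LYP-D3(BJ)/def2-SVP the ranking is unchanged in 310, reversed in none and lost, as too close, in 43; this pair was itself counted.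

On a further pair from this class, estimate the difference at B3LYP-D3(BJ)/def2-SVP by the one at B3LYP/def2-SVP; eight times out of ten the two lie within 1.2 kcal/mol; of the 353 ranked pairs the ranking survives in 310; the 0.7 kcal/mol of a difference compares with 7.2 kcal/mol for a reaction energy on its own: at least double; what is measured is the change of level, not the error of either level.

This pair: a change of 1.8 kcal/mol in the difference, outside the 1.2 kcal/mol that covers eight pairs in ten; and a ranking is possible at B3LYP/def2-SVP (the methyl member lower) but not at B3LYP-D3(BJ)/def2-SVP.

How often such an estimate holds was counted on some computed cases of the class; for further cases it may hold less often.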